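Notes to self on this one. The forecaster saw the structures, the bonds that change, the level, the medium and what was asked, and it saw no number of the calculation. The reaction in front of it: `CCC[CH2:7][OH:3].FC(F)(F)[C:5](C1CC1)=[O:9]>>CCC[CH:7]=[O:3].FC(F)(F)[C@H:5](C1CC1)[OH:9]`.

The step drawn here, read from left to right, is an uncatalysed transfer of two hydrogens from an alcohol to a carbonyl group.

Partner A is `CCC[CH2:7][OH:3]`, which bears O3, H7, C7 and H3, and partner B is `[O:9]=[C:5](C1CC1)C(F)(F)F`, which bears C5 and O9. In partner A, C7 carries H7 and is joined to O3, which carries H3. In partner B, C5 is double-bonded to O9 and also carries the trifluoromethyl group and a cyclopropyl ring. H7 moves from C7 to C5, and H3 moves from O3 to O9. So H7-C7 and O3-H3 break, while H7-C5 and H3-O9 form. Along the way C7-O3 gains double-bond character and C5-O9 drops to a single bond.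

Now the forecast, as I want to remember it. The forecaster pictured both hydrogens moving in one cyclic arrangement, with H7 travelling as a hydride and H3 as a proton. It reasoned that the barrier would come from a hydride leaving a saturated carbon while the carbonyl pyramidalized in the same motion. It argued that the absence of any metal or acid to polarize the carbonyl would add to that cost. The forecaster thought the trifluoromethyl group would make C5 eager to accept the hydride. It judged that the propyl chain on C7 would keep the alcohol from being especially easy to oxidize. Those considerations were what it weighed to reach a free-energy barrier from the complex.

The look of the saddle point came next. The forecaster expected an exergonic step, which should pull the saddle point toward the reactant side. It reasoned that a hydride moving between two carbons would tend to sit roughly midway, and that this would make the transition state central. For the lengths, the forecaster assumed that the two oxygens would stand close and that the proton shift would cost little. It expected the forming H3-O9 bond to be fairly short at the saddle point. It expected the breaking H7-C7 bond to be clearly stretched there.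

Now to the calculation. Energies are given in free energy (low modes after Grimme, 1 M) at ωB97M-V/def2-TZVP//B3LYP-D3(BJ)/def2-SVP in the gas phase and a barrier is counted from the complex of the two partners, unless something else is named. The path itself is the place to begin: the path runs in one stage.

What does each partner pay to reach the saddle point? The electronic distortion energy of partner B at B3LYP-D3(BJ)/def2-SVP in the gas phase, 16.6 kcal/mol, is smaller than that of partner A, 44.6 kcal/mol. Alongside that cost comes an electronic interaction energy of -44.3 kcal/mol between the two distorted partners at the transition state at B3LYP-D3(BJ)/def2-SVP in the gas phase.

Turning to free energy, one set of structures, the saddle point and the minima on both sides as optimised at B3LYP-D3(BJ)/def2-SVP, gives a barrier in free energy (low modes after Grimme, 1 M) above the complex of the two partners in the gas phase of 25.6 kcal/mol at B3LYP-D3(BJ)/def2-SVP, 28.5 kcal/mol at B3LYP-D3(BJ)/6-31G(d), 29.8 kcal/mol at M06-2X/6-31G(d), 22.4 kcal/mol at PBE0-D3(BJ)/def2-SVP and 29.5 kcal/mol at ωB97M-V/def2-TZVP. The blind forecast of 29.0 kcal/mol for the barrier in free energy (low modes after Grimme, 1 M) above the complex of the two partners at ωB97M-V/def2-TZVP//B3LYP-D3(BJ)/def2-SVP in the gas phase turned out 0.5 kcal/mol too low, which counts as a hit. The step as a whole comes with a reaction energy that comes to -5.4 kcal/mol in free energy (low modes after Grimme, 1 M) between the minima at the two ends of the path at ωB97M-V/def2-TZVP//B3LYP-D3(BJ)/def2-SVP in the gas phase.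

On to the geometry of the saddle point. Take the carbon-hydrogen bond that breaks: the optimised structure has an H7-C7 distance of 1.35 Å at the transition state. The forecast of 1.32 Å for H7-C7 turned out 0.03 Å too short, which counts as a hit. For the oxygen-hydrogen bond that forms, the same structure has an H3-O9 distance of 1.22 Å. The forecast of 1.20 Å for H3-O9 turned out 0.02 Å too short, which counts as a hit. The remaining pair stands at an H7-C5 distance of 1.33 Å and an O3-H3 distance of 1.16 Å.

Electrons next. By bond order is meant the Wiberg bond order in the IAO basis, by charge the IAO charge, at B3LYP-D3(BJ)/def2-SVP. On partner A, the calculation has C7 with a charge of -0.02 e at the reactant end of the path and C7 with a charge of 0.16 e at the transition state. On partner B, the matching carbon is C5 with a charge of 0.34 e at the reactant end of the path and C5 with a charge of 0.21 e at the transition state. The gap from the HOMO of partner B to the LUMO of partner A at B3LYP-D3(BJ)/def2-SVP, 9.1 eV, is larger than the gap from the HOMO of partner A to the LUMO of partner B at B3LYP-D3(BJ)/def2-SVP, 5.7 eV. Partner A has given up 0.26 e of charge at the transition state, and partner B has taken up 0.26 e of charge at the transition state.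

Last question: how far has each bond come? The bond order of H3-O9 at the transition state, 0.40, is smaller than that of H7-C5, 0.47. The bond order of H7-C7 at the transition state, 0.45, and that of O3-H3, 0.47, are about the same. The two carbon-oxygen bonds stand at a C7-O3 bond order of 1.30 at the transition state and a C5-O9 bond order of 1.29. On average the four forming and breaking bonds stand at 51% of their change in bond order. H7-C5, H3-O9, H7-C7 and O3-H3 are about equally far along at the transition state. The blind forecast that the transition state would be central holds: this is a central transition state.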